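In `C[N:1]=[N+:6]=[N-:3].O=[N+]([O-])c1ccc([N:8]=[C:7]=O)cc1>>C[n:1]1[n:6][n:3][n:8](-c2ccc([N+](=O)[O-])cc2)[c:7]1=O` two bonds form, N1-C7 and N3-N8, and the five atoms N1, N6, N3, N8 and C7 close into a ring. No drawn bond breaks. N1-N6, N6-N3 and C7-N8 remain as links of that ring. The two reactions share the partner `O=C=Nc1ccc([N+](=O)[O-])cc1` and differ in one group, the one on N1: methyl in `C[N:1]=[N+:6]=[N-:3]`, 4-fluorophenyl in `[N-:3]=[N+:6]=[N:1]c1ccc(F)cc1`. The group stands directly on an atom that gains a bond. N3, at the other end of the chain of N1, N6 and N3, carries no substituent in either member. What does this one change do to the barrier? Which of the two forming bonds does it touch at the transition state, and how far has each come by then?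

Unless something else is named, an energy here is an electronic energy at ωB97M-V/def2-TZVP on geometries from B3LYP-D3(BJ)/def2-SVP in the gas phase and a barrier is counted from the separated molecules. Across the pair, the calculation finds that from the methyl member to the 4-fluorophenyl member the barrier in electronic energy above the separated molecules at ωB97M-V/def2-TZVP//B3LYP-D3(BJ)/def2-SVP in the gas phase goes up by 5.3 kcal/mol, from 18.3 kcal/mol to 23.6 kcal/mol.

The varied group sits on N1. The bond to look at next is N1-C7, the one that N1 gains. In the optimised structures, N1-C7 at the transition state of the methyl member, 1.69 Å, is shorter than that bond at the transition state of the 4-fluorophenyl member, 1.82 Å. The bond orders are of Wiberg's kind, in the IAO basis, at B3LYP-D3(BJ)/def2-SVP. On this scale, the share of its change in bond order that N1-C7 has made at the transition state of the methyl member, 54%, is larger than that at the transition state of the 4-fluorophenyl member, 44%. Turning to N3-N8, the bond at the opposite end of the chain from the varied group, N3-N8 at the transition state of the 4-fluorophenyl member, 2.26 Å, is shorter than that bond at the transition state of the methyl member, 2.42 Å. In terms of bond order, N3-N8 has made 15% of its change in bond order at the transition state of the methyl member, and N3-N8 has made 20% of its change in bond order at the transition state of the 4-fluorophenyl member.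

Which bond of each member has come further? N1-C7 is further along than N3-N8 at the transition state of the methyl member, and N1-C7 is further along than N3-N8 at the transition state of the 4-fluorophenyl member. Where on the path do these saddle points lie? The transition state is early in both members.

Where does the step end? The rings `Cn1nnn(-c2ccc([N+](=O)[O-])cc2)c1=O` and `O=c1n(-c2ccc(F)cc2)nnn1-c1ccc([N+](=O)[O-])cc1` close, and in the calculation the reaction energy in electronic energy between the separate, relaxed molecules of the two sides at ωB97M-V/def2-TZVP//B3LYP-D3(BJ)/def2-SVP in the gas phase for the 4-fluorophenyl member, -28.2 kcal/mol, is higher than that for the methyl member, -32.5 kcal/mol. As for the method used for the geometries, the barrier in electronic energy above the separated molecules at B3LYP-D3(BJ)/def2-SVP in the gas phase for the methyl member, 14.8 kcal/mol, is lower than that for the 4-fluorophenyl member, 19.9 kcal/mol.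

How does the barrier stand beside the N3-N8 distance at the transition state? In this pair the lower barrier in electronic energy above the separated molecules at ωB97M-V/def2-TZVP//B3LYP-D3(BJ)/def2-SVP in the gas phase goes with the longer N3-N8 distance at the transition state.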